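At the reactant end of the path two separate molecules are on hand, and no bond joins them yet. One is `N#CC[N:4]=[N+:8]=[N-:3]`, a chain of three nitrogens, N4, N8 and N3, carried on a methylene that also holds a cyano group. The other is `[CH:5]#[C:7]c1ccccc1F`, a benzene ring with a fluorine on one carbon and, on the neighbouring carbon, the triple bond C5-C7, whose outer carbon C5 carries a hydrogen.

With labels on the reacting atoms, the step is drawn as `N#CC[N:4]=[N+:8]=[N-:3].Fc1ccccc1[C:7]#[CH:5]>>N#CC[n:4]1[n:8][n:3][c:7](-c2ccccc2F)[cH:5]1`. As drawn, from left to right, this step is a 1,3-dipolar cycloaddition of an azide to an alkyne.

Two bonds form, N4-C5 and N3-C7. The two ends of the nitrogen chain each find a carbon: N4 goes to C5, the carbon with the hydrogen, and N3 goes to C7, the carbon with the fluorophenyl ring. N8, in the middle of the chain, takes no new partner. The drawn product holds a five-membered ring made of three nitrogens and two carbons. C5-C7 is a triple bond on the left and a ring bond on the right, and N8-N3 also stands in the ring on the right. The methylene, the cyano group, the fluorine and the benzene ring are the same on both sides of the drawing. Every atom on the left is still there on the right, so nothing leaves.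

Energies enter here, and for them the level is B3LYP-D3(BJ)/def2-SVP in the gas phase, the energies are given in electronic energy and a barrier is counted from the complex of the two partners, unless something else is named. Throughout, bond orders are Wiberg bond orders in the IAO basis.

Take the atom pairs that have to join, N4 with C5 and N3 with C7. 3% of the way along the stretch of the path in which the bonds change, the electronic energy at B3LYP-D3(BJ)/def2-SVP in the gas phase lies 14.2 kcal/mol above the complex of the two partners; N4-C5 measures 2.40 Å (bond order 0.09), N3-C7 measures 2.58 Å (0.06).

Where does the transition state lie? The transition state lies at 29% of the stretch of the path in which the bonds change.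

How high does that point stand? The calculation gives a barrier of 20.2 kcal/mol in electronic energy above the complex of the two partners at B3LYP-D3(BJ)/def2-SVP in the gas phase. Beside it stands a barrier of 23.9 kcal/mol in electronic energy above the complex of the two partners at ωB97M-V/def2-TZVP//B3LYP-D3(BJ)/def2-SVP in the gas phase.

How much of their change have the two forming bonds made at the transition state? At the transition state the two forming bonds stand, on average, at 22% of their change in bond order; under 40% counts as early and over 60% as late, so it is early; the per cent of the stretch measures something else, the place on the way. Along the path the bonds change in one stage.

The bonds to read once more are N4-C5 and N3-C7. 97% of the way along the stretch of the path in which the bonds change, the electronic energy at B3LYP-D3(BJ)/def2-SVP in the gas phase lies 49.4 kcal/mol below the complex of the two partners; N4-C5 measures 1.42 Å (bond order 1.18), N3-C7 measures 1.44 Å (1.20). From the point at 97% of that stretch the energy has 16.5 kcal/mol yet to fall to the minimum at the product end of the path. For the whole step, the calculation finds a reaction energy that comes to -65.9 kcal/mol in electronic energy between the minima at the two ends of the path at B3LYP-D3(BJ)/def2-SVP in the gas phase.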